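What sits on the reacting atoms of `C1CC1[N+:4](=[CH2:5])[O-:7].C[C:8](C)=[CH:3][N+](=O)[O-]>>C[C:8]1(C)[CH2:5][N:4](C2CC2)[O:7][C@H:3]1[N+](=O)[O-]`? N4 carries the cyclopropyl ring and O7, and C5 is a methylene end. C8 carries two methyl groups, while C3 carries the nitro group and one hydrogen. The step drawn here, read from left to right, is a 1,3-dipolar cycloaddition of a nitrone to an alkene.

What must change? C5-C8 forms and O7-C3 forms, so a ring closes. The product ring holds five atoms: C8, C5, N4, O7 and C3. C5-N4 drops to a single bond, and C8-C3 drops to a single bond. The transition state in question is the exo one, and its reacting atoms form a ring of five.

What could be foreseen from the drawing alone? The forecaster reasoned that the two methyl groups on C8 would raise the barrier. It argued that the new carbon-carbon bond would form at a quaternary centre. The forecaster reasoned that trading a carbon-carbon pi bond and a nitrone pi bond for two new single bonds should release energy. It expected the lost conjugation between the nitro group and the alkene to reduce that gain. It expected the quaternary centre beside the nitro-bearing carbon to reduce it further.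

Before any number, what exactly is being counted? Energies are given in electronic energy at ωB97M-V/def2-TZVP//B3LYP-D3(BJ)/def2-SVP in the gas phase and a barrier is counted from the separated molecules, unless something else is named. How high is the climb on that count? The calculation gives a barrier that comes to 13.3 kcal/mol above the separated molecules, in electronic energy at ωB97M-V/def2-TZVP//B3LYP-D3(BJ)/def2-SVP in the gas phase. The blind forecast of 14.5 kcal/mol for the barrier in electronic energy above the separated molecules at ωB97M-V/def2-TZVP//B3LYP-D3(BJ)/def2-SVP in the gas phase came out 1.2 kcal/mol too high, which counts as a hit.

What does this figure leave out? Zero-point energy, for a start. With that term included, the saddle point stands at a barrier that comes to 14.9 kcal/mol above the separated molecules, in electronic energy with zero-point energy at ωB97M-V/def2-TZVP//B3LYP-D3(BJ)/def2-SVP in the gas phase. At B3LYP-D3(BJ)/def2-SVP in the gas phase, electronic energy with zero-point energy in place of electronic energy raises the barrier, counted from the separated molecules, by 1.6 kcal/mol.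

The enthalpy of activation is the heat content of the saddle point minus that of the separated molecules, with zero-point and thermal motion included. Its value here is a barrier that comes to 14.3 kcal/mol above the separated molecules, in enthalpy at ωB97M-V/def2-TZVP//B3LYP-D3(BJ)/def2-SVP in the gas phase. At B3LYP-D3(BJ)/def2-SVP in the gas phase, enthalpy in place of electronic energy moves the barrier, counted from the separated molecules, by 1.0 kcal/mol: the two values count as about the same.

What remains is free energy. The harmonic treatment yields a barrier that comes to 28.8 kcal/mol above the separated molecules, in free energy (harmonic, 1 atm) at ωB97M-V/def2-TZVP//B3LYP-D3(BJ)/def2-SVP in the gas phase. At B3LYP-D3(BJ)/def2-SVP in the gas phase, free energy (harmonic, 1 atm) in place of electronic energy raises the barrier, counted from the separated molecules, by 15.5 kcal/mol. How much hangs on the low modes? Treating them after Grimme yields a barrier that comes to 28.9 kcal/mol above the separated molecules, in free energy (low modes after Grimme, 1 atm) at ωB97M-V/def2-TZVP//B3LYP-D3(BJ)/def2-SVP in the gas phase. And the standard state? The harmonic treatment then brings a barrier that comes to 26.9 kcal/mol above the separated molecules, in free energy (harmonic, 1 M) at ωB97M-V/def2-TZVP//B3LYP-D3(BJ)/def2-SVP in the gas phase. The low modes after Grimme then bring a barrier that comes to 27.0 kcal/mol above the separated molecules, in free energy (low modes after Grimme, 1 M) at ωB97M-V/def2-TZVP//B3LYP-D3(BJ)/def2-SVP in the gas phase.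

Where does the step lead? The path ends with a reaction energy of -25.5 kcal/mol between the minima at the two ends of the path, in electronic energy at ωB97M-V/def2-TZVP//B3LYP-D3(BJ)/def2-SVP in the gas phase. The geometry method reports a reaction energy of -18.1 kcal/mol between the minima at the two ends of the path, in electronic energy at B3LYP-D3(BJ)/def2-SVP in the gas phase. The separated molecules give a reaction energy of -38.7 kcal/mol between the separate, relaxed molecules of the two sides, in electronic energy at ωB97M-V/def2-TZVP//B3LYP-D3(BJ)/def2-SVP in the gas phase. The blind forecast of -21.0 kcal/mol for the reaction energy in electronic energy between the separate, relaxed molecules of the two sides at ωB97M-V/def2-TZVP//B3LYP-D3(BJ)/def2-SVP in the gas phase came out 17.7 kcal/mol too high.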